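Two bonds have to be made in `C=CC[N+:6](=[CH2:7])[O-:4].COC[C:5](C)=[CH2:3]>>C=CC[N:6]1[CH2:7][CH2:3][C@:5](C)(COC)[O:4]1`, C7-C3 and O4-C5. The double bond C7-N6 drops to a single bond, and the double bond C3-C5 drops to a single bond too. Each alkene carbon gains a new partner. C3, the methylene end of `[CH2:3]=[C:5](C)COC`, bonds to C7, the methylene carbon on N6 of `C=CC[N+:6](=[CH2:7])[O-:4]`. C5, which carries the methyl group and the methoxymethyl group, bonds to O4.

In the drawn reactant N6 bears a formal positive charge and O4 a formal negative charge, and the product as drawn has neither. N6 also carries the allyl group, whose double bond stands unchanged on both sides of the arrow. On the alkene side C3 bears two hydrogens and C5 none, and on the other partner C7 bears two hydrogens.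

The drawn product `C=CC[N:6]1[CH2:7][CH2:3][C@:5](C)(COC)[O:4]1` holds a ring of five atoms. Its members run N6, C7, C3, C5, O4, and O4 is joined back to N6.

The step drawn here, read from left to right, is a 1,3-dipolar cycloaddition of a nitrone to an alkene.

Two conventions carry the numbers along this path. Here the level is B3LYP-D3(BJ)/def2-SVP in the gas phase, energies are told in electronic energy and a barrier is measured from the complex of the two partners, save where something else is named. By bond order is meant the Wiberg bond order in the IAO basis, by charge the IAO charge.

The atoms to watch are the pair C7 and C3 and the pair O4 and C5. How far apart do they stand at the opening of the stretch, and at what energy? The point at 1% of the stretch of the path in which the bonds change has an electronic energy at B3LYP-D3(BJ)/def2-SVP in the gas phase of 4.8 kcal/mol above the complex of the two partners, with 2.79 Å for C7-C3 (bond order 0.05), 2.59 Å for O4-C5 (0.05).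

Where on the way does the transition state lie? The transition state is reached at 48% of the stretch of the path in which the bonds change.

How far have the two forming bonds come at that place? Early or late is judged here by the bond orders: on average the two forming bonds have come 37% of their way at the transition state (early under 40%, late over 60%), which makes it early; the place on the way, in per cent of the stretch, is a second measure.

How high does the energy stand at the transition state? The climb comes out as a 13.7 kcal/mol barrier at B3LYP-D3(BJ)/def2-SVP in the gas phase, in electronic energy, above the complex of the two partners. A second figure for it is a 16.9 kcal/mol barrier at ωB97M-V/def2-TZVP//B3LYP-D3(BJ)/def2-SVP in the gas phase, in electronic energy, above the complex of the two partners. The path runs in one stage.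

What do C7 and C3, and O4 and C5, show further along the stretch? The point at 74% of the stretch of the path in which the bonds change has an electronic energy at B3LYP-D3(BJ)/def2-SVP in the gas phase of 2.4 kcal/mol above the complex of the two partners, with 1.80 Å for C7-C3 (bond order 0.81), 1.94 Å for O4-C5 (0.59).

The point at 74% of that stretch is not the path's end: its energy stands 26.5 kcal/mol above the minimum at the product end of the path. The step carries a -24.1 kcal/mol reaction energy at B3LYP-D3(BJ)/def2-SVP in the gas phase, in electronic energy, between the minima at the two ends of the path.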